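Start with what you can read off the drawing of `C=CC[N+:3](=[CH2:9])[O-:7].CC[C:6]#[C:1]C>>C=CC[N:3]1[CH2:9][C:1](C)=[C:6](CC)[O:7]1`: which groups sit on the atoms that react? The step drawn here, read from left to right, is a 1,3-dipolar cycloaddition of a nitrone to an alkyne.

Take the nitrone `C=CC[N+:3](=[CH2:9])[O-:7]` to begin with. Its N3 bears an allyl group and a formal positive charge, and a double bond joins N3 to C9, a methylene end. O7, bonded to N3, bears the formal negative charge. And the alkyne `C[C:1]#[C:6]CC`? Its triple bond joins C1 and C6. C1 bears a methyl group and C6 an ethyl group, and neither carbon bears a hydrogen.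

What pairs with what? The nitrone offers two ends, C9 and O7, and the alkyne offers two ends, C1 and C6. The drawing joins C9 to C1 and O7 to C6, so two bonds form: C9-C1 forms, and O7-C6 forms. In the same step, C9-N3 drops to a single bond, and C1-C6 drops to a double bond.

What is new in the product `C=CC[N:3]1[CH2:9][C:1](C)=[C:6](CC)[O:7]1`? It has a ring of five atoms, made up of N3, C9, C1, C6 and O7, with a double bond between C1 and C6. C9 now bears N3 and C1, and C6 bears the ethyl group and O7. N3 and O7 carry no formal charge. And the terminal double bond of the allyl group? It is drawn unchanged on both sides of the arrow, outside the ring.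

Geometries from B3LYP-D3(BJ)/def2-SVP; on them electronic energies in the gas phase, barriers from the separated molecules. This step's barrier reads 9.5 kcal/mol at B3LYP-D3(BJ)/def2-SVP and 14.3 kcal/mol at ωB97M-V/def2-TZVP, a move by +4.8 kcal/mol. For that change the class's median is +4.8 kcal/mol over 194 steps computed alike; eight of ten lie between +3.5 kcal/mol and +5.6 kcal/mol; this step lies inside that span. In eight of ten or more of these steps the class's median, added to the barrier at B3LYP-D3(BJ)/def2-SVP, gave the barrier at ωB97M-V/def2-TZVP to within 1.3 kcal/mol: on a next step of the class computed alike allow for that much. On this step itself 9.5 kcal/mol with the median added gives 14.3 kcal/mol, 0.0 kcal/mol from the 14.3 kcal/mol at ωB97M-V/def2-TZVP: within that allowance.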